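`CC(C)(C)O[C@@:6]1(C)[CH2:4][CH:1]=[N:5]1>>CC(C)(C)O/[C:6](C)=[N:5]/[CH:1]=[CH2:4]`

`CC(=O)O[C@:6]1(C)[CH2:4][CH:1]=[N:5]1>>CC(=O)O/[C:6](C)=[N:5]/[CH:1]=[CH2:4]`

One class holds both reactions shown: taken from left to right as drawn, either one is a four-electron ring opening of a 1-azetine.

The single change between the two structures is the group on C6, which is a tert-butoxy group in the tert-butoxy member and an acetoxy group in the acetoxy member. The left-hand side of each reaction is a four-membered ring of three carbon atoms and one nitrogen atom. Around this ring, C6 is bonded to C4, C4 to C1, C1 to N5 and N5 back to C6, and the ring double bond lies between C1 and N5. The right-hand side of each reaction is an open chain in the order C4, C1, N5, C6, with C4 as a terminal methylene carbon. The bond changes are the same in both members. C4-C6 breaks, and the right-hand side has no ring. C4-C1 rises to a double bond, N5-C6 rises to a double bond, and C1-N5 drops to a single bond. The varied group is attached through its oxygen atom directly to C6, an atom whose bonds change, and it stays there on both sides. On the left-hand side, C6 is a ring carbon at one end of the bond that breaks; on the right-hand side, it is the chain-end carbon double-bonded to N5.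

The reaction energies compared are electronic ones, from the single level B3LYP-D3(BJ)/def2-SVP; either member's reaction energy is a difference between the reactant and the product, each at its lowest located minimum: right-hand side less left-hand side; the four numbers rest on the structures optimised in the gas phase; lower means more negative or less positive, and a lower member is named only where the two differ by more than 1.0 kcal/mol. Taken in the gas phase, the reaction energy is -22.3 kcal/mol in the tert-butoxy member's case and -10.4 kcal/mol in the acetoxy member's; the difference comes to 11.9 kcal/mol, and the lower value belongs to the tert-butoxy member. The tert-butoxy member has a reaction energy of -21.8 kcal/mol in a conductor-like polarizable continuum model of toluene, the acetoxy member one of -10.2 kcal/mol, so that the tert-butoxy member lies 11.6 kcal/mol lower. The difference, the acetoxy member's reaction energy less the tert-butoxy member's, is what a formal exchange would cost or give: the acetoxy member's reaction forwards together with the tert-butoxy member's backwards. Putting the conductor-like model of toluene in place of the gas phase shifts the tert-butoxy member's reaction energy by +0.5 kcal/mol and the acetoxy member's by +0.2 kcal/mol; with its sign, the difference is +11.9 kcal/mol before and +11.6 kcal/mol after the change, 0.3 kcal/mol apart. For 313 pairs from 264 reactions of the class, one reaction energy shifts by 0.5 kcal/mol and a pair's difference by 0.2 kcal/mol (median sizes); in eight pairs out of ten the difference changes by 0.5 kcal/mol at most; ranking is possible in the gas phase for 232 pairs: in the conductor-like model of toluene the ranking comes out the same in 225, opposite in none, too close to call in 7; that count includes this pair. For one more pair from the class, estimate the difference in the conductor-like model of toluene by the one in the gas phase; eight times out of ten the two lie within 0.5 kcal/mol; in 225 of the 232 ranked pairs the lower member stays the same; for a single reaction energy the median shift is 0.5 kcal/mol, two times the difference's 0.2 kcal/mol or more; the accuracy of the continuum model is not what these counts test. In this pair the difference changes by 0.3 kcal/mol, within the rule's 0.5 kcal/mol; the tert-butoxy member stays the lower member, in the gas phase and in the conductor-like model of toluene.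

How often such an estimate holds was counted on some computed cases of the class; for further cases it may hold less often.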